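`O=C1OC(c2cc[c:1]([I:4])cc2)=C/C1=C\c1ccc([N+](=O)[O-])cc1.[Cu:2]<-1([N:3]2C(CCC2)=O)<-[n]2c(cccc2)-c2cccc[n]12`

You asked what a copper centre does to this aryl iodide, and the answer begins with what stays put: on both sides of the step sit the five-membered lactone ring, the alkene carrying the nitrophenyl group, the pair of joined pyridine rings, and the lactam ring around N3. Here is the step, an aryl iodide meeting a copper complex: `O=C1OC(c2cc[c:1]([I:4])cc2)=C/C1=C\c1ccc([N+](=O)[O-])cc1.[Cu:2]<-1([N:3]2C(CCC2)=O)<-[n]2c(cccc2)-c2cccc[n]12>>[Cu:2]<-1([I:4])([c:1]2ccc(cc2)C2=C/C(C(=O)O2)=C\c2ccc([N+](=O)[O-])cc2)([N:3]2C(CCC2)=O)<-[n]2c(cccc2)-c2cccc[n]12`

What happens here is an oxidative addition of an aryl halide to a neutral copper complex. Let us read the metal first. In the starting complex Cu2 holds bipyridine and a deprotonated pyrrolidinone. Both energies and geometries were obtained with a neural network potential, OrbMol v2. Now find the atoms that move. I4 sits on C1, a carbon of the benzene ring attached to the lactone, and N3 stays on Cu2 on both sides. By the drawing, Cu2-C1 and Cu2-I4 form, and C1-I4 breaks.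

The drawing leaves some questions open. Do the two molecules begin apart or as one unit? At the start the two molecules lie together as a single complex. Does the aryl iodide begin on the metal? The aryl halide is not yet bound to Cu2 at the start, and its approach is part of the climb. Which spin state carries the step? All three points were computed with paired spins, as a singlet.

Now follow the atoms through the three points, taking the iodine first. C1-I4 runs from 2.09 Å in the reactant form to 2.40 Å in the transition structure and to 3.04 Å in the product form. On the copper side, read the new contacts in turn. Cu2-C1 moves from 2.05 Å at the saddle to 1.90 Å in the product form. Cu2-I4 passes from 2.54 Å at the saddle point to 2.49 Å in the product form. The lactam nitrogen gets its own look. At the transition state Cu2-N3 is 1.97 Å, in the product form 1.90 Å. Then come the angles around the metal. The angle C1-Cu2-I4 moves from 62° in the transition structure to 86° in the product form. At the saddle point the angle N3-Cu2-C1 is 93°, in the product form 84°.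

The energies come last, and their footing comes before them. OrbMol v2 approximates ωB97M-V/def2-TZVPD, and a small network taught at that level on like steps corrected its electronic energies. Zero-point energy is left out of the electronic energies. The scale is gas-phase electronic energy, from the starting minimum. This step carries a barrier of 25.4 kcal/mol. One arrangement and conformer of the partners was followed, and a lower one is not ruled out. Counted from the start, the final form is 19.7 kcal/mol higher. The profile ends with a return barrier of 5.7 kcal/mol. Copper holds one nitrogen of the chelating ligand only loosely at the end of this step.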